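What could the forecaster see, and what not? It saw the two drawn structures, the bonds that change, and the level and medium of the calculation. It saw no energy, no length and no bond order.

What do the structures say? The reactant is `C=NOC(=C)C`, with labels `C=[C:8]([O:5][N:1]=[CH2:9])[CH3:3]`. C8 carries the methyl carbon C3, a terminal methylene group and the oxygen O5. O5 is bonded to N1, and N1 is doubly bonded to the methylene carbon C9. In the product, `C=[C-:8]/[O+:5]=[N:1]\[CH2:9][CH3:3]`, the methyl group sits on C9. C3-C8 breaks and C3-C9 forms. As drawn, C8 then bears a formal negative charge and O5 a formal positive one, with a double bond between O5 and N1, while N1-C9 drops to a single bond. The reacting atoms C3, C8, O5, N1 and C9 make up a ring of five atoms at the transition state.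

How did the forecaster reason toward a barrier? The forecaster pictured the methyl carbon bridging C8 and C9 through two long partial bonds. It reasoned that a saturated methyl group has no low-lying orbital to support such bridging, so that the passage should be costly in itself. The forecaster thought that the product, with its separated charges unscreened in the gas phase, would lie high above the neutral reactant. The neighbouring groups were expected to give the developing charges scant support. A very high barrier was therefore expected.

What look did it give the transition state? The forecaster argued that a step so demanding in energy should have a transition state close to the product. It expected C3-C8 to be stretched beyond an ordinary single bond, and it expected C3-C9 to be the shorter of the two partial bonds while still incomplete.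

How long are the two partial bonds? In the optimised reactant the methyl group is attached with C3-C8 measuring 1.50 Å at the reactant end of the path. At the saddle point the calculation finds C3-C8 measuring 2.11 Å at the transition state. For this breaking bond, the forecast of 2.20 Å for C3-C8 is 0.09 Å longer than the calculated value and counts as a hit.

The other contact of the methyl carbon comes next. The saddle-point geometry has C3-C9 measuring 1.85 Å, and the finished bond shows C3-C9 measuring 1.54 Å at the product end of the path. The blind forecast of 2.08 Å for C3-C9 at the transition state is 0.23 Å longer than the calculated value.

How far have the bonds come? A word on the measures used: charges are IAO charges and bond orders are Wiberg bond orders in the IAO basis, at B3LYP-D3(BJ)/def2-SVP. By these measures, C3-C9 has made 64% of its change in bond order at the transition state, and C3-C8 has made 63% of its change in bond order. The computed structure also has a synchronicity of 0.99 at the transition state. On where the saddle point lies along the path, the blind forecast that the transition state would be late holds: the transition state is late.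

How high is the climb? The convention is this: unless something else is named, an energy here is an electronic energy at ωB97M-V/def2-TZVP on geometries from B3LYP-D3(BJ)/def2-SVP in the gas phase, and a barrier is counted from the minimum at the reactant end of the path. The product minimum stands at a 71.6 kcal/mol reaction energy in electronic energy between the minima at the two ends of the path at ωB97M-V/def2-TZVP//B3LYP-D3(BJ)/def2-SVP in the gas phase. The migration itself comes with an 89.2 kcal/mol barrier in electronic energy above the minimum at the reactant end of the path at ωB97M-V/def2-TZVP//B3LYP-D3(BJ)/def2-SVP in the gas phase. Set against that number, the blind forecast of 68.0 kcal/mol for the barrier in electronic energy above the minimum at the reactant end of the path at ωB97M-V/def2-TZVP//B3LYP-D3(BJ)/def2-SVP in the gas phase lies 21.2 kcal/mol under the calculated value.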